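In `CC(=O)OC[C:9](=[CH2:5])[CH2:1][B-:8](F)(F)[N+:2](C)=[CH2:4]>>CC(=O)OC[C:9]([CH2:5][CH2:4][N:2](C)[B:8](F)F)=[CH2:1]` one bond has to be made and one has to be broken: C5-C4 forms and C1-B8 breaks. As drawn, from left to right, this step is a transfer of the allyl group from boron to the imine carbon within the adduct of an allylborane with an imine, over a ring of six, giving an aminoborane.

What does the reactant hold at the boron and the nitrogen? B8 bears two fluorines, the methylene C1 and N2, and it carries the formal negative charge. N2 carries the formal positive charge; it bears a methyl group and is double-bonded to the methylene C4.

What stands at the other end of the chain? C1 is joined to C9, and C9 is double-bonded to the methylene C5. C9 also carries a methylene that bears the ester group, an acetate.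

How do the reacting atoms lie at the saddle point? In the calculation they form a ring of six, running C1, B8, N2, C4, C5, C9, and lie roughly as in the boat form of cyclohexane.

What is new in the product? Beside C5-C4, C9-C1 rises to a double bond, while C5-C9 and N2-C4 each drop to a single bond. C1 is now a terminal methylene, and C4 and C5 link N2 to C9. B8 and N2 now bear no formal charge, and N2 is an amine nitrogen.

In the steps of this class one molecule passes through the saddle point; either barrier is a height above the reactant at its lowest located minimum; energies, harmonic frequencies and geometries are from B3LYP-D3(BJ)/def2-SVP, the gas ideal, 1 atm, 298.15 K. The Gibbs free energy of activation is the electronic barrier plus the changes in zero-point energy and thermal enthalpy, plus the entropy term, which is minus the temperature times the change in entropy. For this step the calculation gives 13.3 kcal/mol in electronic energy and 14.6 kcal/mol in free energy: its correction is +1.3 kcal/mol. 192 of this class's steps give a median correction of +1.6 kcal/mol; their middle four fifths span +1.0 kcal/mol to +2.4 kcal/mol; the step told here lies inside that range. With 1.6 kcal/mol added, the electronic barrier met the barrier in free energy within 0.8 kcal/mol in at least four of five counted steps; the same serves for a further step of the class. For this step the sum is 14.9 kcal/mol, the computed barrier 14.6 kcal/mol: a gap of 0.3 kcal/mol, inside the margin.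

How often such an estimate holds was counted on some computed cases of the class; for further cases it may hold less often.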